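The question is which bonds are made and broken in the step `N[CH:2]([C-:9]=[NH2+:1])[C:7](=O)O>>N/[CH:2]=[C:9](/[C:7](=O)O)[NH2:1]`, and what barrier it has in two kinds of calculation. In this step a carbon-carbon bond forms, a carbon-carbon bond breaks, a carbon-carbon single bond becomes a double bond and a carbon-nitrogen double bond becomes a single bond; the steps of its class, steps that start from one molecule, taken from a public data set and computed anew, all share this pattern of bonds between the same elements. Membership goes by the changing bonds and by which of them share an atom, not by what else the molecule bears; the largest member has 10 non-hydrogen atoms. The bond to be made is C7-C9 and the bond to be broken is C7-C2, a change that carries the carboxylic acid group from C2 to its neighbour C9. The reactant is one acyclic molecule built on a chain of three carbons, C9, C2 and C7. C2 is a saturated carbon bearing an amino group, one hydrogen, C7 and C9. C7 is the carbon of the carboxylic acid group. C9 holds no hydrogen, carries a formal negative charge and is joined to C2 and, by a double bond, to N1. N1 carries a formal positive charge and two hydrogens. At the saddle point C2, C7 and C9 form a ring of three, and N1 lies outside it. N1-C9 drops to a single bond and C2-C9 rises to a double bond. In the product, C9 bears the carboxylic acid group and the new amino group of N1, C2 bears its amino group and one hydrogen across the new double bond, and both formal charges are gone. On geometries from B3LYP-D3(BJ)/def2-SVP throughout: electronic energies in the gas phase, with barriers from the minimum at the reactant end of the path. 21.8 kcal/mol at B3LYP/def2-SVP, 22.0 kcal/mol at B3LYP-D3(BJ)/def2-SVP: this step's barrier moves by +0.2 kcal/mol between the two. The class's own record, 137 steps computed alike: a median move of +0.2 kcal/mol, eight of ten from -0.4 kcal/mol to +0.6 kcal/mol: this step lies inside that span. A small median move, +0.2 kcal/mol: the allowance is what to mind; for a next step computed alike expect the barrier at B3LYP-D3(BJ)/def2-SVP within 0.6 kcal/mol of its barrier at B3LYP/def2-SVP plus the class's median: it held in eight of ten or more of these steps. Taken as it is, this step's barrier at B3LYP/def2-SVP misses the one at B3LYP-D3(BJ)/def2-SVP by 0.2 kcal/mol; adding the median gives 22.0 kcal/mol and leaves 0.0 kcal/mol: within the allowance. This step is one of the 137 steps counted.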